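Question: how far can the median barrier of a class stand in for the barrier of one of its members, judged on the rearrangement `[H]/N=[C:9](/C[O:7][CH:5]=O)[N:1]=C>>[H]/N=[C:9]1/C[O:7]1.C=[N:1][CH:5]=O`?

The answer starts from the drawings. The reactant `[H]/N=[C:9](/C[O:7][CH:5]=O)[N:1]=C` is one chain. Its imine carbon C9 carries three things: the nitrogen of the N-H imine, the nitrogen N1 of a methylene imine, and a methylene group that leads on to the oxygen O7. O7 in turn holds the formyl carbon C5. The products are `[H]/N=[C:9]1/C[O:7]1` and `C=[N:1][CH:5]=O`. In the drawn ring of three atoms, O7 is joined to C9 and to the methylene carbon; in the other product, N1 is joined to C5. So the formyl group moves from oxygen to nitrogen. C5-N1 forms and C9-O7 forms, while C5-O7 breaks and C9-N1 breaks. The four reacting atoms N1, C5, O7 and C9 make a ring of four atoms at the transition state.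

How high is the saddle point of such an exchange? For the energies, what follows is electronic energy at ωB97M-V/def2-TZVP on geometries from B3LYP-D3(BJ)/def2-SVP in the gas phase wherever nothing else is named, with each barrier counted from the minimum at the reactant end of the path. For this reaction the calculation finds a barrier of 76.7 kcal/mol in electronic energy above the minimum at the reactant end of the path at ωB97M-V/def2-TZVP//B3LYP-D3(BJ)/def2-SVP in the gas phase. The two ends of the path are set apart by a reaction energy of 39.4 kcal/mol in electronic energy between the minima at the two ends of the path at ωB97M-V/def2-TZVP//B3LYP-D3(BJ)/def2-SVP in the gas phase.

Now the class, which is described before its numbers are used. The members of the class share this much: C5-N1 and C9-O7 form, and C5-O7 and C9-N1 break, from one reactant molecule, in the RGD1 data set, computed anew at B3LYP-D3(BJ)/def2-SVP. Nothing else is shared by rule. The numbers of the class are counted over the 52 reactions of this class from the RGD1 data set that we have computed anew, each with a path of our own that joins its two ends. The anchor is a median barrier of the class of 80.5 kcal/mol in electronic energy above the minimum at the reactant end of the path. Beside it stands a median reaction energy of the class of 0.1 kcal/mol in electronic energy. What does the card say when this reaction is taken out of the count? Here the class card's estimate of 80.6 kcal/mol for the barrier in electronic energy above the minimum at the reactant end of the path at ωB97M-V/def2-TZVP//B3LYP-D3(BJ)/def2-SVP in the gas phase, made without this reaction, came out 3.9 kcal/mol too high. As a yardstick for a miss, the card carries a mean absolute error of 4.8 kcal/mol for the card's own estimate of the barrier in electronic energy (the median of the other members), each member left out in turn.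

Do the lengths of the four bonds travel from class to member as the barrier does? The optimised saddle point has lengths of 1.47 Å for C5-N1 and 1.65 Å for C9-O7 and 2.33 Å for C5-O7 and 1.68 Å for C9-N1 at the transition state. For the two breaking bonds, the class card's estimate of 2.32 Å for C5-O7 at the transition state, made without this reaction, came out 0.01 Å too short, and the class card's estimate of 1.68 Å for C9-N1 at the transition state, made without this reaction, came out exactly right. For the forming bond to nitrogen, the class card's estimate of 1.69 Å for C5-N1 at the transition state, made without this reaction, came out 0.22 Å too long. For the forming bond to oxygen, the class card's estimate of 2.27 Å for C9-O7 at the transition state, made without this reaction, came out 0.62 Å too long. How widely is that length spread over the class? The card has a 10th-percentile C9-O7 length of 1.78 Å at the transition states of the class and a 90th-percentile C9-O7 length of 2.43 Å.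

How far have the bonds changed at this point of the path? For this, the bond orders are of Wiberg's kind, in the IAO basis, at B3LYP-D3(BJ)/def2-SVP. On that measure, C5-N1 is further along than C9-N1 at the transition state, and C5-O7 is further along than C9-O7 at the transition state. As to where the saddle point lies between the two ends, this is a late transition state.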